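What has to happen to the bonds in this step, `CC(C)[C:4]1=[CH:5][CH2:9][C:8](=O)[O:7][C@H:2]1C>>CC(C)/[C:4]([CH:5]=[CH2:9])=[CH:2]\C.O=[C:8]=[O:7]`, and what does its barrier come to?

The step drawn here, read from left to right, is a retro-hetero-Diels-Alder loss of carbon dioxide from a 3,6-dihydro-2-pyranone to a diene.

Two bonds have to break, C9-C8 and C2-O7. The bonds to be made are made between atoms that are already joined: C9-C5 rises to a double bond, C4-C2 rises to a double bond and O7-C8 rises to a double bond, while C5-C4 drops to a single bond.

Now walk around the reactant to see where these atoms sit. It is a single six-membered ring, made up of C2, O7, C8, C9, C5 and C4. C8 is a carbonyl carbon: it bears an oxygen outside the ring and is bonded to the ring oxygen O7, so C8 and O7 are the ester link of the ring. C9 is a methylene group, joined to C8 on one side and to C5 on the other. C5 bears one hydrogen and is joined to C4 by the one carbon-carbon double bond of the ring. C4 bears the isopropyl group. C2 closes the ring between C4 and O7; it bears one hydrogen and a methyl group, and it is the stereocentre of the molecule.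

Two molecules stand on the right-hand side, and the ring is gone. One is carbon dioxide, in which C8 holds O7 and the former carbonyl oxygen by double bonds. The other is an open-chain diene: C9 is now a methylene end, and C2, with its hydrogen and methyl group, is a stereocentre no more.

Both barriers count from the reactant at its lowest located minimum, at B3LYP-D3(BJ)/def2-SVP in the gas phase, with geometries and harmonic frequencies of that level; in this class one molecule passes through the saddle point.

Zero-point energy is what a molecule's vibrations keep at absolute zero; a barrier takes in its change from starting point to saddle point.

A correction of -2.7 kcal/mol leads from 36.9 kcal/mol in electronic energy to 34.2 kcal/mol with zero-point energy.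

In the 491 reactions counted for this class the median correction is -2.5 kcal/mol, four in five from -2.8 kcal/mol to -2.1 kcal/mol.

Taking 2.5 kcal/mol off the electronic barrier of each of these reactions gave the one with zero-point energy to within 0.4 kcal/mol in at least four cases in five: the margin to keep.

For this reaction the median correction gives 34.4 kcal/mol, the computed barrier 34.2 kcal/mol: a gap of 0.2 kcal/mol, inside the margin.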